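Read off the drawn structures, the diazo partner `C[CH:7]=[N+:6]=[N-:2]` carries a methyl group on C7, which is joined through N6 to the terminal N2. The alkene `[CH2:1]=[CH:5]COC` has an unsubstituted methylene end, C1, and a methoxymethyl group on C5. Two bonds form, C7-C1 and N2-C5, and the product `COC[C@@H]1C[C@H](C)N=N1` is a five-membered ring that holds a nitrogen-nitrogen double bond. At the transition state the reacting atoms form a ring of five atoms.

The forecaster reasoned that the methoxymethyl group would perturb the alkene only weakly, so that the alkene should behave as a plain monosubstituted one. It reasoned that the barrier should therefore be that of a simple dipole adding to an unactivated alkene. The reaction energy was expected to be strongly negative, since the forecaster pictured two pi bonds traded for two sigma bonds.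

For the convention, energies are given in electronic energy at ωB97M-V/def2-TZVP//B3LYP-D3(BJ)/def2-SVP in the gas phase, unless something else is named, and a barrier is counted from the separated molecules. For the saddle point the calculation gives a 13.1 kcal/mol barrier in electronic energy above the separated molecules at ωB97M-V/def2-TZVP//B3LYP-D3(BJ)/def2-SVP in the gas phase. On that quantity, the blind forecast of 15.0 kcal/mol for the barrier in electronic energy above the separated molecules at ωB97M-V/def2-TZVP//B3LYP-D3(BJ)/def2-SVP in the gas phase came out 1.9 kcal/mol too high, which counts as a hit. The ring closure comes with a reaction energy of -43.7 kcal/mol in electronic energy between the separate, relaxed molecules of the two sides at ωB97M-V/def2-TZVP//B3LYP-D3(BJ)/def2-SVP in the gas phase. The blind forecast of -37.0 kcal/mol for the reaction energy in electronic energy between the separate, relaxed molecules of the two sides at ωB97M-V/def2-TZVP//B3LYP-D3(BJ)/def2-SVP in the gas phase came out 6.7 kcal/mol too high.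

The same saddle point can be quoted in other kinds of energy. With vibrations included, going from electronic energy to electronic energy with zero-point energy at B3LYP-D3(BJ)/def2-SVP in the gas phase raises the barrier, counted from the separated molecules, by 1.9 kcal/mol. One step on, going from electronic energy to enthalpy at B3LYP-D3(BJ)/def2-SVP in the gas phase moves the barrier, counted from the separated molecules, by 1.0 kcal/mol, which counts as about the same. The free energy of activation is the difference in free energy between the transition state and the chosen starting point, thermal and entropic terms included, at a stated standard state. In the harmonic treatment the optimised structures yield a 27.6 kcal/mol barrier in free energy (harmonic, 1 atm) above the separated molecules at ωB97M-V/def2-TZVP//B3LYP-D3(BJ)/def2-SVP in the gas phase. Treating the low modes differently leads to a 28.0 kcal/mol barrier in free energy (low modes after Grimme, 1 atm) above the separated molecules at ωB97M-V/def2-TZVP//B3LYP-D3(BJ)/def2-SVP in the gas phase. A change of standard state leaves a 26.1 kcal/mol barrier in free energy (low modes after Grimme, 1 M) above the separated molecules at ωB97M-V/def2-TZVP//B3LYP-D3(BJ)/def2-SVP in the gas phase.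

There remains the starting point of the count. The two partners form a complex on their way to the saddle point, and from it the climb comes out as a 15.4 kcal/mol barrier in electronic energy above the complex of the two partners at ωB97M-V/def2-TZVP//B3LYP-D3(BJ)/def2-SVP in the gas phase. In free energy the same zero gives a 19.0 kcal/mol barrier in free energy (low modes after Grimme, 1 atm) above the complex of the two partners at ωB97M-V/def2-TZVP//B3LYP-D3(BJ)/def2-SVP in the gas phase.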